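Two bonds carry the step in `C/[CH:1]=[CH:9]/[CH2:2][O:8]/[CH:6]=[CH:5]\CC#N`: C5-C1 forms and O8-C2 breaks. Around them the drawn structures redistribute the double bonds. C6-O8 rises to a double bond and becomes the aldehyde group of `C[C@H:1]([CH:9]=[CH2:2])[C@H:5](CC#N)[CH:6]=[O:8]`. C2-C9 rises to a double bond and becomes the terminal vinyl group. C5-C6 drops to a single bond, and C9-C1 drops to a single bond. The six reacting atoms, C1, C9, C2, O8, C6 and C5, are linked in one chain in the reactant, so the new bond joins the two ends of that chain. At the transition state the reacting atoms form a ring of six atoms, and the located saddle point has the boat shape. The cyanomethyl group on C5 and the methyl group on C1 take no part in the bond changes, and both carbons end as stereocentres of the product.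

How high is the saddle point, and how does the answer depend on the kind of energy that is quoted and on the place from which the climb is counted? A convention is needed before any value is given: the level is ωB97M-V/def2-TZVP//B3LYP-D3(BJ)/def2-SVP in the gas phase and the energies are given in electronic energy, unless something else is named; a barrier is counted from the reactant at its lowest located minimum.

With that settled, the calculation yields a barrier of 36.2 kcal/mol in electronic energy above the reactant at its lowest located minimum at ωB97M-V/def2-TZVP//B3LYP-D3(BJ)/def2-SVP in the gas phase. What does the vibrational treatment do to this value? As a start, going from electronic energy to electronic energy with zero-point energy at B3LYP-D3(BJ)/def2-SVP in the gas phase lowers the barrier, counted from the reactant at its lowest located minimum, by 1.9 kcal/mol. The thermal terms come next, and going from electronic energy to enthalpy at B3LYP-D3(BJ)/def2-SVP in the gas phase lowers the barrier, counted from the reactant at its lowest located minimum, by 2.1 kcal/mol. For the free energy the optimised structures and their frequencies lead to a barrier of 35.9 kcal/mol in free energy (harmonic, 1 atm) above the reactant at its lowest located minimum at ωB97M-V/def2-TZVP//B3LYP-D3(BJ)/def2-SVP in the gas phase. The softest vibrations can be handled in another way, and then going from electronic energy to free energy (low modes after Grimme, 1 atm) at B3LYP-D3(BJ)/def2-SVP in the gas phase lowers the barrier, counted from the reactant at its lowest located minimum, by 1.1 kcal/mol.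

The standard state of a free energy for a dissolved species is an agreed reference concentration, which replaces the reference pressure used for a gas. Only one molecule enters this step, and with that reference concentration the computed result is a barrier of 35.9 kcal/mol in free energy (harmonic, 1 M) above the reactant at its lowest located minimum at ωB97M-V/def2-TZVP//B3LYP-D3(BJ)/def2-SVP in the gas phase.

There remains the starting point of the count. The path that descends from the saddle point toward the reactant ends in a minimum of its own, and from that point the climb comes out as a barrier of 36.2 kcal/mol in electronic energy above the minimum at the reactant end of the path at ωB97M-V/def2-TZVP//B3LYP-D3(BJ)/def2-SVP in the gas phase.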